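The reaction under discussion is drawn as `CC(=O)[CH:2]=[N+:8]=[N-:3].NC(=O)[CH:5]=[CH2:1]>>CC(=O)[C@H:2]1[N:8]=[N:3][C@H:5](C(N)=O)[CH2:1]1`, and the drawing alone places the groups. In `CC(=O)[CH:2]=[N+:8]=[N-:3]` the carbon C2 carries one hydrogen and an acetyl group, whose carbonyl carbon stands directly next to C2. C2 is double-bonded to N8, which bears a formal positive charge, and N8 is double-bonded to the terminal nitrogen N3, which bears a formal negative charge. In `[CH2:1]=[CH:5]C(N)=O` the reacting unit is the carbon-carbon double bond C1-C5. C1 is a methylene end, and C5 carries one hydrogen and a primary amide group, whose carbonyl carbon stands directly next to C5.

The product `CC(=O)[C@@H:2]1[CH2:1][C@@H:5](C(N)=O)[N:3]=[N:8]1` shows which ends pair up. C2 is joined to C1 and N3 is joined to C5, so a ring closes through C2, N8, N3, C5 and C1. This ring has five atoms as drawn, and its two nitrogens are neighbours joined by a double bond. The acetyl group stays on C2 and the amide group stays on C5, so both carbonyl groups lie outside the ring. C2 and C5 are linked through the methylene carbon C1 on one side and through N8 and N3 on the other. Every atom of both partners is present in the drawn product, both nitrogens included. Each hydrogen stays on its carbon, and the product bears no formal charge. C2 and C5 are both stereocentres as drawn. At the saddle point the reacting atoms C2, N8, N3, C5 and C1 form a ring of five atoms.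

No structure was relaxed in a solvent: each number there rests on single points at the gas-phase geometries and is set against the gas phase; energies are electronic, at B3LYP-D3(BJ)/def2-SVP, the barrier counted from the complex of the two partners; 0.5 kcal/mol or less counts as about the same. The calculation gives a barrier of 18.7 kcal/mol in the gas phase. The saddle point in question is the one on the path that joins C2 to C1 and N3 to C5. The conductor-like model lowers the barrier by 0.8 kcal/mol in acetonitrile and lowers it by 0.4 kcal/mol in toluene: the second counts as about the same as in the gas phase. SMD lowers the barrier by 1.4 kcal/mol in acetonitrile and lowers it by 0.6 kcal/mol in toluene. For acetonitrile SMD leaves the barrier 0.6 kcal/mol below the conductor-like model's, the larger of the two gaps between the models. The charges are IAO charges. The labelled atoms are, as drawn, the acetyl-bearing carbon C2, the central nitrogen N8, the terminal nitrogen N3, the amide-bearing carbon C5 and the methylene carbon C1; at them C2-C1 and N3-C5 form, C2-N8 drops to a single bond and C1-C5 drops to a single bond. At the transition state the labelled atoms bear 0.24 e less charge, signs aside, than at the reactant end of the path. Of every 100 steps computed alike whose labelled atoms bear over 0.10 e less charge, signs aside, at the transition state, acetonitrile in the conductor-like model lowers the barrier in 31, leaves it about the same in 35 and raises it in 34: this step is one of the 31 with the lower barrier; in SMD acetonitrile lowers this step's barrier.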